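Bonds to make and break, read off `[CH:7]#[N+:9][NH-:2].C1CC1[CH:6]=[CH2:8]>>C1CC1[C@@H:6]1[NH:2][N:9]=[CH:7][CH2:8]1`: C7-C8 and N2-C6 are the two that form, while C7-N9 and C8-C6 each lose one bond order. The step drawn here, read from left to right, is a 1,3-dipolar cycloaddition of a nitrile imine to an alkene.

Note to self, start with the partners. The three-atom chain is C7, N9 and N2, and it carries no substituent beyond hydrogen. C7 bears one hydrogen and is drawn with a triple bond to N9. N9 carries the formal plus charge and has a bond to N2. N2 carries the formal minus charge and bears one hydrogen. The two ends of this chain are C7 and N2, with N9 in the middle, and the ends are the atoms that take up the new bonds.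

The other partner is a plain alkene. C6 and C8 share the double bond, C8 is a terminal methylene end, and C6 bears one hydrogen and a cyclopropyl group. That three-membered ring is untouched in the drawing.

Now the pairing, as drawn. The carbon end of the chain, C7, bonds to the methylene end, C8. The nitrogen end, N2, bonds to C6, the alkene carbon with the cyclopropyl group. The opposite pairing is not what is drawn here. C8-C6 drops to a single bond. C7-N9 is drawn triple on the left and double on the right. N9-N2 is drawn single on both sides.

What is new in the product is a five-membered ring of C6, N2, N9, C7 and C8, with the cyclopropyl group as a substituent on C6, now a stereocentre drawn in one configuration, and with both formal charges gone.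

B3LYP-D3(BJ)/def2-SVP for energies, geometries and harmonic frequencies alike, ideal gases at 298.15 K and 1 atm each; in this class two molecules meet at the saddle point, and barriers count from the separated molecules. Added here are the changes in zero-point energy and thermal enthalpy and the entropy term, which is minus the temperature times the change in entropy. In electronic energy 4.6 kcal/mol, in free energy 17.1 kcal/mol: this reaction's correction comes to +12.5 kcal/mol. By itself the entropy term is +11.8 kcal/mol: two molecules that moved freely are one unit at the saddle point, and that motion is now vibration. 176 reactions of the class are counted: their median correction is +13.2 kcal/mol, and four of five run from +12.5 kcal/mol to +14.3 kcal/mol; here it lies at the lower end of that range. For a further reaction of the class: its electronic barrier plus 13.2 kcal/mol, margin 1.1 kcal/mol: enough in at least four of five counted reactions. Here: 17.8 kcal/mol by the sum, 17.1 kcal/mol by the calculation: 0.7 kcal/mol apart, inside the margin.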